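Two bonds have to be made in `C/[CH:1]=[N+:6]1/CCC(=O)[N-:3]1.C[CH:8]=[O:2]>>C[C@H:1]1[N:6]2CCC(=O)[N:3]2[O:2][C@H:8]1C`: C1-C8 and N3-O2. C1 stands outside the five-membered ring of `C/[CH:1]=[N+:6]1/CCC(=O)[N-:3]1`, double-bonded to the ring nitrogen N6, and it carries a methyl group. N6 bears the formal positive charge, and its ring neighbour N3 bears the formal negative one. C8 and O2 are the carbonyl carbon and oxygen of `C[CH:8]=[O:2]`. Nothing has to break outright, yet C1-N6 drops to a single bond and C8-O2 drops to a single bond. Both formal charges are gone in the product, where C1, N6, N3, O2 and C8 make up a new five-membered ring, joined to the old ring along the bond between the two nitrogens.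

As drawn, from left to right, this step is a 1,3-dipolar cycloaddition of an azomethine imine to a carbonyl group. This way round is one of two ways in which these two partners could add; calculation alone does not settle which way such partners take in an experiment.

The path between the two sides runs through an exo transition state. That saddle point and the minima on both sides were optimised at B3LYP-D3(BJ)/def2-SVP, and every other level named below is a single point on those geometries. How high is the saddle point above the two starting molecules? What does each of the other levels make of the same structures?

The setting, unless another is named: electronic energy, B3LYP-D3(BJ)/def2-SVP, the gas phase, with a barrier measured from the separated molecules. Here the saddle point stands at a 21.7 kcal/mol barrier above the separated molecules, in electronic energy at B3LYP-D3(BJ)/def2-SVP in the gas phase. The next single point gives a 25.6 kcal/mol barrier above the separated molecules, in electronic energy at M06-2X/6-311+G(d,p)//B3LYP-D3(BJ)/def2-SVP in the gas phase. A second single point gives a 24.6 kcal/mol barrier above the separated molecules, in electronic energy at ωB97X-D/6-311+G(d,p)//B3LYP-D3(BJ)/def2-SVP in the gas phase. The third gives a 23.0 kcal/mol barrier above the separated molecules, in electronic energy at PBE0-D3(BJ)/def2-TZVP//B3LYP-D3(BJ)/def2-SVP in the gas phase.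

Now the two ends of the path, product against starting molecules. The geometry's own level gives a reaction energy of 14.9 kcal/mol between the separate, relaxed molecules of the two sides, in electronic energy at B3LYP-D3(BJ)/def2-SVP in the gas phase. The first single point comes to a reaction energy of 12.2 kcal/mol between the separate, relaxed molecules of the two sides, in electronic energy at M06-2X/6-311+G(d,p)//B3LYP-D3(BJ)/def2-SVP in the gas phase. The second comes to a reaction energy of 13.5 kcal/mol between the separate, relaxed molecules of the two sides, in electronic energy at ωB97X-D/6-311+G(d,p)//B3LYP-D3(BJ)/def2-SVP in the gas phase. The third comes to a reaction energy of 12.3 kcal/mol between the separate, relaxed molecules of the two sides, in electronic energy at PBE0-D3(BJ)/def2-TZVP//B3LYP-D3(BJ)/def2-SVP in the gas phase.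

Back to the saddle point, level by level, in the same order. Set against B3LYP-D3(BJ)/def2-SVP, M06-2X/6-311+G(d,p)//B3LYP-D3(BJ)/def2-SVP raises the barrier, counted from the separated molecules, by 3.9 kcal/mol; both barriers are in electronic energy in the gas phase. Next, set against B3LYP-D3(BJ)/def2-SVP, ωB97X-D/6-311+G(d,p)//B3LYP-D3(BJ)/def2-SVP raises the barrier, counted from the separated molecules, by 2.9 kcal/mol; both barriers are in electronic energy in the gas phase. Finally, set against B3LYP-D3(BJ)/def2-SVP, PBE0-D3(BJ)/def2-TZVP//B3LYP-D3(BJ)/def2-SVP raises the barrier, counted from the separated molecules, by 1.3 kcal/mol; both barriers are in electronic energy in the gas phase.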